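`C/[CH:7]=[N+:4](/C)[O-:5].C1CC1[C:1]#[CH:9]>>C[C@H:7]1[N:4](C)[O:5][C:1](C2CC2)=[CH:9]1`

`C/[CH:7]=[N+:4](/C)[O-:5].CO[C:1]#[CH:9]>>CO[C:1]1=[CH:9][C@H:7](C)[N:4](C)[O:5]1`

The two reactions drawn here belong to one class: read from left to right, each is a 1,3-dipolar cycloaddition of a nitrone to an alkyne.

The single change between the two structures is the group on C1 of the alkyne: the cyclopropyl member carries a three-membered carbon ring there, joined through one of its ring carbons, and the methoxy member carries a methoxy group, joined through its oxygen. C1 gains a bond in the reaction, which places the changed group directly on a reacting atom. C9, the other alkyne carbon, bears a hydrogen. The nitrone is the same molecule in both members: C7 bears a methyl group and a hydrogen and is double-bonded to N4, which bears a second methyl group and the positive formal charge, while O5, bonded to N4, bears the negative formal charge. In both members two bonds form, C7-C9 and O5-C1, and no bond is drawn as breaking. C7-N4 drops to a single bond, and C9-C1, triple in the alkyne, is drawn double in the product. Each product is a neutral five-membered ring of C7, N4, O5, C1 and C9, with nitrogen and oxygen adjacent; C1 keeps the cyclopropyl or methoxy group, and C7 is a stereocentre.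

The barriers are given in electronic energy, in the gas phase; a barrier means, for both members, the height above the separated molecules; both levels use one set of geometries, optimised at B3LYP-D3(BJ)/def2-SVP; no lower barrier is named where the two lie within 1.0 kcal/mol.

At B3LYP-D3(BJ)/def2-SVP the barrier is 9.7 kcal/mol for the cyclopropyl member and 7.1 kcal/mol for the methoxy member, a gap of 2.6 kcal/mol with the methoxy member as the lower.

At B3LYP-D3(BJ)/def2-TZVP one finds a barrier of 14.5 kcal/mol for the cyclopropyl member and of 12.4 kcal/mol for the methoxy member; between the two lies a gap of 2.1 kcal/mol, the methoxy member being the lower.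

The cyclopropyl member's barrier moves by +4.8 kcal/mol from B3LYP-D3(BJ)/def2-SVP to B3LYP-D3(BJ)/def2-TZVP, the methoxy member's by +5.3 kcal/mol; the methoxy member's barrier less the cyclopropyl member's makes a gap of -2.6 kcal/mol before the change and of -2.1 kcal/mol after, a move of 0.5 kcal/mol.

Across 438 counted pairs of 420 reactions in this class, the same change of level moves a barrier by 4.9 kcal/mol in the median and a pair's gap by 0.4 kcal/mol, sizes without sign; eight of ten gaps move by 0.8 kcal/mol or less; of the 285 pairs whose gap is called at B3LYP-D3(BJ)/def2-SVP, the order at B3LYP-D3(BJ)/def2-TZVP is the same in 253, the reverse in none and too close to call in 32; the class's count takes in this pair too.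

If a further pair of this class is in question, the gap at B3LYP-D3(BJ)/def2-TZVP is usually found within 0.8 kcal/mol of the gap at B3LYP-D3(BJ)/def2-SVP; against a gap's 0.4 kcal/mol, a barrier's own median move is 4.9 kcal/mol: twice as much or more; the 0.8 kcal/mol comes from the spread of the gaps' moves and says nothing of the error of either level.

Worked on this pair: a move of 0.5 kcal/mol, within the allowance of 0.8 kcal/mol; the pair's order holds: the methoxy member has the lower barrier at B3LYP-D3(BJ)/def2-SVP and at B3LYP-D3(BJ)/def2-TZVP.

How often such an estimate holds was counted on some computed cases of the class; for further cases it may hold less often.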